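`[CH:1]#[N+:8][S-:5].C[C:6](C)=[CH:4]OC(F)(F)F>>C[C:6]1(C)[S:5][N:8]=[CH:1][C@@H:4]1OC(F)(F)F`

`FC(F)[C:1]#[N+:8][S-:5].C[C:6](C)=[CH:4]OC(F)(F)F>>C[C:6]1(C)[S:5][N:8]=[C:1](C(F)F)[C@H:4]1OC(F)(F)F`

Each of the two reactions drawn here, read from left to right, is a 1,3-dipolar cycloaddition of a nitrile sulfide to an alkene.

The hydrogen member and the difluoromethyl member share one alkene: C4 and C6 are joined by a double bond, C6 carries two methyl groups, and C4 carries one hydrogen atom and a trifluoromethoxy group bonded through its oxygen. They also share the reacting chain of the nitrile sulfide: C1 is triply bonded to N8, N8 is bonded to S5, and the drawing places a formal positive charge on N8 and a formal negative charge on S5. In both reactions two new bonds form: C1-C4 joins one end of the chain to the alkene carbon bearing the oxygen, and S5-C6 joins the other end to the alkene carbon bearing the two methyl groups. No bond is drawn as breaking. C4-C6 drops to a single bond, and C1-N8, triple in the reactant, is drawn double in the product. The one group that is changed sits on C1. In the hydrogen member C1 carries a hydrogen atom; in the difluoromethyl member it carries a difluoromethyl group, bonded through that group's carbon. The varied group therefore stands directly on an atom that gains a bond. Each product is a five-membered ring of one sulfur, one nitrogen and three carbon atoms. The ring runs S5, N8, C1, C4, C6 and back to S5.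

Electronic energy and the level B3LYP-D3(BJ)/def2-SVP apply to every barrier here; each structure is the one optimised in the gas phase, with the solvent model added by a single-point calculation; a barrier means, for both members, the height above the separated molecules; which barrier is the lower is said only for gaps over 1.0 kcal/mol.

For the hydrogen member the barrier in the gas phase is 8.3 kcal/mol, for the difluoromethyl member it is 4.3 kcal/mol; the difluoromethyl member's is the lower by 4.0 kcal/mol.

In a conductor-like polarizable continuum model of toluene the barrier is 9.6 kcal/mol for the hydrogen member and 5.3 kcal/mol for the difluoromethyl member; between the two lies a gap of 4.3 kcal/mol, the difluoromethyl member being the lower.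

From the gas phase to the conductor-like model of toluene the hydrogen member's barrier moves by +1.3 kcal/mol and the difluoromethyl member's by +1.0 kcal/mol; the difluoromethyl member's barrier less the hydrogen member's makes a gap of -4.0 kcal/mol before the change and of -4.3 kcal/mol after, a move of 0.3 kcal/mol.

With 522 pairs of 364 reactions of this class counted, a gap moves by 0.3 kcal/mol in the median where a barrier moves by 1.5 kcal/mol (sizes alone), and by 0.6 kcal/mol or less in eight pairs of ten; the order that is called in the gas phase, in 284 pairs, stands in the conductor-like model of toluene in 258, is turned round in none and is too close to call in 26; this pair is among those counted.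

If a further pair of this class is in question, the estimate of the gap in the conductor-like model of toluene is the gap in the gas phase, to within 0.6 kcal/mol in eight cases of ten; the barriers themselves move at least twice as far: 1.5 kcal/mol in the median against 0.3 kcal/mol; how true the continuum model is lies outside these numbers.

The gap of this pair moves by 0.3 kcal/mol, which lies within the 0.6 kcal/mol that covers eight cases of ten; the difluoromethyl member has the lower barrier in the gas phase and in the conductor-like model of toluene alike: the order holds.

How often such an estimate holds was counted on some computed cases of the class; for further cases it may hold less often.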